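For the step `C[c:4]1o[c:1](C)[c:8](C)[c:2]1N>>C[C@@:4]12O[C@:1]1(C)[C:8](C)=[C:2]2N`, which bonds have to be made and broken, and what does each reacting atom bear at the end?

Sorted by what happens to the bonds, this step stands with steps that start from one molecule, from a public data set, recomputed at one level, in which likewise a carbon-carbon bond forms, an aromatic carbon-carbon bond becomes a double bond, two aromatic carbon-carbon bonds become single bonds and two aromatic carbon-oxygen bonds become single bonds. Membership goes by the changing bonds and by which of them share an atom, not by what else the molecule bears; the largest member has 10 non-hydrogen atoms.

C4-C1 has to be made, and no bond has to be broken outright. C4-C2 drops to a single bond, C1-C8 drops to a single bond and C2-C8 rises to a double bond. The reactant `C[c:1]1o[c:4](C)[c:2](N)[c:8]1C` is a furan, a five-membered ring of one oxygen and the four carbons C4, C2, C8 and C1, with the oxygen bonded to C4 and to C1. C4 and C1 are linked through the oxygen on one path round the ring and through C2 and C8 on the other. C4, C1 and C8 each bear a methyl group, and C2 bears the amino group, so no hydrogen sits on any of the four labelled atoms. The product `C[C:8]1=[C:2](N)[C@:4]2(C)O[C@:1]12C` is bicyclic: the new bond C4-C1 is shared by a three-membered ring of C4, C1 and the oxygen and a four-membered ring of C4, C1, C8 and C2. In it C4 and C1 each bear a methyl group, the oxygen, each other and one end of the C2-C8 double bond.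

In this class one molecule passes through the saddle point; its barriers here are measured from the minimum at the reactant end of the path, at B3LYP-D3(BJ)/def2-SVP, on that level's own geometries and harmonic frequencies, the gas ideal at 1 atm, 298.15 K. To reach a free energy of activation the electronic barrier is corrected for zero-point energy, for thermal enthalpy and, through minus the temperature times its change, for entropy. A correction of -3.2 kcal/mol leads from this step's barrier of 97.3 kcal/mol in electronic energy to 94.1 kcal/mol in free energy. -2.7 kcal/mol is the median correction over 57 of the class's steps, and -3.5 kcal/mol to -1.8 kcal/mol holds four in five of them; the step told here lies inside that range. To estimate a further step of this class, take 2.7 kcal/mol off its electronic barrier and expect to be within 0.9 kcal/mol, as for at least four in five counted steps. For this step the median correction gives 94.6 kcal/mol, the computed barrier 94.1 kcal/mol: a gap of 0.5 kcal/mol, inside the margin.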